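Question: which bonds are made and broken in `C[C:8](C(F)(F)F)=[CH2:1].CC(C)[C:2](=[O:10])[O:5][OH:7]>>C[C@:8]1(C(F)(F)F)[CH2:1][O:7]1.CC(C)[C:2]([OH:10])=[O:5]`, and what stands on each side of the step?

C1-O7, C8-O7 and H7-O10 have to be made, and O7-H7 and O7-O5 have to be broken.

The step drawn here, read from left to right, is an epoxidation of an alkene by a peracid (the Prilezhaev reaction).

Two molecules stand on the left. In the alkene, the methylene end is C1, and the other alkene carbon, C8, carries a methyl group and a trifluoromethyl group. The peracid is the peroxy acid of isobutyric acid: an isopropyl group stands on its carbonyl carbon C2, O10 is the carbonyl oxygen, and C2 carries the chain of O5, O7 and H7. Two molecules stand on the right as well. One is an epoxide, a three-membered ring of two carbons and one oxygen. The other is isobutyric acid. O7 leaves the peracid and becomes the ring oxygen of the epoxide, where C1-C8 drops to a single bond. C8 is drawn there as a stereocentre of one configuration. H7 ends on O10 in the acid, where C2-O10 drops to a single bond and O5-C2 rises to a double bond.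

A reaction energy here is the product side's energy less the reactant side's, taken between the separate, relaxed molecules of the two sides; the level is B3LYP-D3(BJ)/def2-SVP in the gas phase, for geometries and harmonic frequencies too; in this class two molecules become two others. The electronic reaction energy of this step, -47.8 kcal/mol, becomes -46.6 kcal/mol with zero-point energy: the correction amounts to +1.2 kcal/mol. The correction is a change in zero-point energy, the energy that every vibration keeps even at absolute zero: the product side's less the reactant side's. Over 2,071 computed steps of every class in which two molecules become two others (up to 23 non-hydrogen atoms), the corrections centre on a median of +1.2 kcal/mol, with four in five between -0.2 kcal/mol and +1.8 kcal/mol; for a similar step of a class not counted here: add 1.2 kcal/mol to its electronic reaction energy; margin 1.4 kcal/mol. A step run backwards has the opposite correction, though, so that estimate holds only for steps like those counted. The 503 steps counted for this class have their median correction at +1.4 kcal/mol, and four in five of the corrections lie between +1.0 kcal/mol and +1.7 kcal/mol; this step's own correction lies inside that range. On a further step of the class the estimate of the reaction energy with zero-point energy is its electronic reaction energy plus 1.4 kcal/mol, give or take 0.4 kcal/mol, that range's farthest reach from its median; the two margins come from how far the corrections scatter; the error of the level itself is in neither. For this step the coarser estimate, -46.6 kcal/mol, meets the computed value to the tenth. The class's rule yields -47.8 kcal/mol plus 1.4 kcal/mol, that is -46.4 kcal/mol, and leaves 0.2 kcal/mol to the computed -46.6 kcal/mol: inside the class's margin of 0.4 kcal/mol; the nearer estimate is the coarser one.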